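`n1oc(nc1-c1cc(c(cc1)CN(C)CCC(=O)O)F)-c1c[cH:5][c:6](-[c:8]2[c:2](ccc[cH:9]2)[CH3:10])[c:4](c1)C(F)(F)[F:1]`

A: Take the groups beside the moving bond C8-C6 in this molecule: `n1oc(nc1-c1cc(c(cc1)CN(C)CCC(=O)O)F)-c1c[cH:5][c:6](-[c:8]2[c:2](ccc[cH:9]2)[CH3:10])[c:4](c1)C(F)(F)[F:1]`

B: Around C8-C6, C2 bears a methyl group, C9 bears a hydrogen, C4 bears a trifluoromethyl group and C5 bears a hydrogen. C6 belongs to the six-membered ring that carries the oxadiazole, and C8 belongs to the outer six-membered ring.

A: What kind of motion is this?

B: No bond forms or breaks: this is a biaryl-type turn through the plane.

A: Where do the numbers come from?

B: Behind geometries and energies stands OrbMol v2, which is a neural network potential.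

A: Before any number existed, the forecaster had only the drawing and the motion. The forecaster reasoned that neither the methyl nor the trifluoromethyl group could lie near the plane of the neighbouring ring, which left the rings close to perpendicular at the start. Some conjugation tugged them toward flatness, but the wide trifluoromethyl group held them well away from it, and any weak attraction between fluorines and methyl hydrogens seemed able to tilt them only a little. In the flat form, the forecaster saw each group forced past a ring hydrogen, with both contacts arising at once on opposite sides of the bond. Splaying the bond to ease one contact worsened the other, and the usual relief therefore looked weak. The forecaster judged this double passage to cost more than the sum of its parts, allowed that the carbon-fluorine bonds could flex, and dismissed the remote oxadiazole and amino acid chain. Conjugation in the flat form seemed to repay very little, and the barrier estimate followed from that.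

B: What did the calculated passage look like?

A: In the flat form C2 lines up with C5, and C9 with C4. The twist about C8-C6 reads 2° in the transition structure, against about 80° before the turn and about 85° after the turn. At the saddle point the dihedral angle C2-C8-C6-C4 comes to -177°.

B: Which atoms meet along the way?

A: Where C2 passes C5, the nearest approach is H10···H5 at 1.86 Å. Where C9 passes C4, the nearest approach is H9···F1 at 2.02 Å.

B: How does the geometry at the bond respond?

A: At the saddle point C8-C6 stands at 1.52 Å; it is 1.49 Å before the turn and 1.49 Å after the turn. The angle C8-C6-C5 goes from 118° before the turn to 118° in the transition structure and to 119° after the turn.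

B: Was the other passage followed too?

A: The passage with C2 facing C4 was not computed.

B: What reference stands behind these numbers?

A: The potential was fitted to ωB97M-V/def2-TZVPD.

B: And the energies?

A: Barriers count from the starting form, in gas-phase electronic energy. The path crosses a saddle point 21.8 kcal/mol above the start. The path began from a single initial conformer.

B: How do the end points compare?

A: End minus start is 0.0 kcal/mol, too little to call one the lower.

B: How did the forecast fare?

A: For the barrier the guess stood at 20.0 kcal/mol, 1.8 kcal/mol too low. The guess of 79° for the twist at the start was about 1° too narrow.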